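`C/[N:9]=[C:2](\C)[O:6][c:8]1ccccc1C1CC1`

C8-N9 has to be made and C8-O6 has to be broken in this reaction: `C/[N:9]=[C:2](\C)[O:6][c:8]1ccccc1C1CC1>>C[N:9]([C:2](C)=[O:6])[c:8]1ccccc1C1CC1`. As drawn, from left to right, this step is a Chapman rearrangement. The reactant is an aryl imidate. Its central carbon, C2, carries a methyl group, a double bond to N9 and a single bond to O6. N9 bears a methyl group of its own. O6 links C2 to C8, a carbon of a benzene ring, and the ring carbon next to C8 carries a cyclopropyl group, a three-membered carbon ring. In the reaction, C8 passes from O6 to N9. O6-C2 rises to a double bond, and C2-N9 drops to a single bond. The product is an amide in which N9 holds three single bonds, to C2, to C8 and to its methyl group, while O6 is a carbonyl oxygen on C2 with no bond to the benzene ring. Nothing was optimised in a solvent model: the gas-phase geometries are kept, and the energy in such a model is computed on them as they are; each barrier stands above the reactant at its lowest located minimum; all barriers rest on electronic energies from B3LYP-D3(BJ)/def2-SVP. In the gas phase this step's barrier is 41.3 kcal/mol; in a conductor-like polarizable continuum model of toluene it is 40.4 kcal/mol: the change of medium shifts the barrier by -0.9 kcal/mol. Taking the 151 counted steps of the class together, this change of medium moves the barrier by -1.1 kcal/mol in the median; -1.9 kcal/mol to -0.6 kcal/mol covers eight of ten steps; this step belongs to those counted and lies within that span. As for a further step of this class, its barrier in the gas phase less 1.1 kcal/mol stands for the one in the conductor-like model of toluene, the margin being 0.8 kcal/mol (so far does the span reach from its median); the margin is on the shift alone, not on how true the continuum model is; at 0.8 kcal/mol the margin is over half of the median's 1.1 kcal/mol: the rule says which way the barrier shifts rather than how far. On the present step 41.3 kcal/mol less 1.1 kcal/mol comes out at 40.2 kcal/mol; in the conductor-like model of toluene the calculation finds 40.4 kcal/mol; the gap, 0.2 kcal/mol, lies inside the margin; without the 1.1 kcal/mol of the rule the gap is 0.9 kcal/mol.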